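`Cl[C:7]#[N+:4][N-:9]c1ccccc1.Clc1cccc([C:5]#[N:3])c1`

Two new bonds have to be made here, C7-N3 and N9-C5, and you can find the atoms of both in the reaction as drawn for one member of the series: `Cl[C:7]#[N+:4][N-:9]c1ccccc1.Clc1cccc([C:5]#[N:3])c1>>Clc1cccc(-[c:5]2[n:9](-c3ccccc3)[n:4][c:7](Cl)[n:3]2)c1`. Have you found them? Start with `Cl[C:7]#[N+:4][N-:9]c1ccccc1`. It holds a chain of three atoms, C7, N4 and N9. C7 carries the chlorine and is triply bonded to N4, which bears the positive formal charge. N4 is singly bonded to N9, which bears the negative formal charge and the phenyl ring. The second molecule brings the other two atoms: C5, triply bonded to N3, is the cyano group.

And what has to break? As drawn, no bond breaks. C7-N4, N3-C5 and N4-N9 all stay, as bonds inside the new ring. Follow the atoms round and you count a ring of five: C5, N9, N4, C7, N3, and back to C5. In the product `Clc1cccc(-[c:5]2[n:3][c:7](Cl)[n:4][n:9]2-c2ccccc2)c1` the chlorine is still on C7, the phenyl ring is still on N9, and C5 still carries the group it came with, now between N9 and N3. At the transition state of every member the reacting atoms form a ring of five atoms.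

What differs from member to member? Just the group on C5. The molecule with the chain C7, N4, N9 is the same in all four. In the 3-chlorophenyl member the second molecule is `[N:3]#[C:5]c1cccc(Cl)c1`: C5 is bonded to a benzene ring, and one ring carbon lies between the carbon bearing C5 and the carbon bearing the chlorine. Next, in the propyl member, `CCC[C:5]#[N:3]`, C5 is bonded to the end of an open chain of three carbons. In the 1,3-dioxolan-2-yl member, `[N:3]#[C:5]C1OCCO1`, C5 is bonded to a ring carbon that carries two oxygens, in a ring of five atoms. The 3,5-difluorophenyl member, `[N:3]#[C:5]c1cc(F)cc(F)c1`, again has a benzene ring on C5, with a fluorine at each of the two places separated by one ring carbon from the carbon bearing C5.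

You can sort these by the atom bonded directly to C5. In two members it is a carbon of a benzene ring. In the other two it is a carbon with four single bonds, and of this pair, one member has two oxygens on that carbon. Every atom that varies lies outside the ring of five.

That leaves you with some open questions. How high is the barrier in each member? How far have the new bonds come at the transition state? And which other quantity changes from member to member along with the barrier?

We need energies now. The setting, unless another is named: electronic energy, ωB97M-V/def2-TZVP//B3LYP-D3(BJ)/def2-SVP, the gas phase, with a barrier measured from the separated molecules.

So how high are the barriers? In the calculation, the barrier in electronic energy above the separated molecules at ωB97M-V/def2-TZVP//B3LYP-D3(BJ)/def2-SVP in the gas phase for the propyl member, 6.9 kcal/mol, is higher than that for the 3-chlorophenyl member, 5.7 kcal/mol. Turn to the other pair, and the computed result is that the barrier in electronic energy above the separated molecules at ωB97M-V/def2-TZVP//B3LYP-D3(BJ)/def2-SVP in the gas phase for the 1,3-dioxolan-2-yl member, 4.6 kcal/mol, and that for the 3,5-difluorophenyl member, 5.4 kcal/mol, are about the same. Across the series you are looking at a range of 2.3 kcal/mol between the lowest and the highest value of the barrier in electronic energy above the separated molecules at ωB97M-V/def2-TZVP//B3LYP-D3(BJ)/def2-SVP in the gas phase in the series.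

Now take the other quantities one at a time, and begin with the transition state itself. For what comes next, by bond order is meant the Wiberg bond order in the IAO basis, by charge the IAO charge, at B3LYP-D3(BJ)/def2-SVP. Where on the path does that saddle point stand? The transition state is early in all four members.

How far have the new bonds moved there? The two forming bonds have made 17% of their change in bond order on average at the transition state of the 3-chlorophenyl member, and the two forming bonds have made 17% of their change in bond order on average at the transition state of the propyl member. For the other pair, the two forming bonds have made 16% of their change in bond order on average at the transition state of the 1,3-dioxolan-2-yl member, and the two forming bonds have made 17% of their change in bond order on average at the transition state of the 3,5-difluorophenyl member.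

What about a distance? N9-C5 joins the atom bearing the phenyl ring to the atom bearing the group that varies, so it is the natural one to look at. In the optimised structures, in rising order of the length of N9-C5 at the transition state: the 1,3-dioxolan-2-yl member, 2.30 Å; the propyl member, 2.39 Å, and the 3,5-difluorophenyl member, 2.40 Å, and the 3-chlorophenyl member, 2.41 Å, about the same.

Is the ring closing evenly at its two new bonds? The calculation answers with one figure for each member: in rising order of the synchronicity at the transition state: the 3-chlorophenyl member, 0.74, and the 3,5-difluorophenyl member, 0.75, and the propyl member, 0.79, about the same; the 1,3-dioxolan-2-yl member, 0.91. One member has a fact of its own: at the transition state of the 1,3-dioxolan-2-yl member, C7-N3 and N9-C5 are about equally far along.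

Now a charge. Take C5, the atom that carries the group that varies. Computed for the four members, in rising order of the charge on C5 at the transition state: the 1,3-dioxolan-2-yl member, 0.10 e; the 3,5-difluorophenyl member, 0.15 e, and the 3-chlorophenyl member, 0.15 e, and the propyl member, 0.16 e, about the same.

Leave the transition state now and go to the far side of the path, where the ring of five is complete in the product. Here are the reaction energies: in rising order of the reaction energy in electronic energy between the separate, relaxed molecules of the two sides at ωB97M-V/def2-TZVP//B3LYP-D3(BJ)/def2-SVP in the gas phase: the 1,3-dioxolan-2-yl member, -91.9 kcal/mol; the 3,5-difluorophenyl member, -89.3 kcal/mol, and the 3-chlorophenyl member, -88.8 kcal/mol, about the same; the propyl member, -87.0 kcal/mol.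

Does the reaction energy go along with the barrier here?

Among the four members, in every pair that differs in both, the lower barrier in electronic energy above the separated molecules at ωB97M-V/def2-TZVP//B3LYP-D3(BJ)/def2-SVP in the gas phase goes with the lower reaction energy between the separate, relaxed molecules of the two sides.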